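Which bonds have to be made and broken in this step, `CCC[O:6][CH2:5][CH3:8]>>CCC[O+:6]=[CH-:5].[CH4:8]`? By its class are meant the steps of two public data sets, computed anew, that share its pattern of bonds formed, broken and changed in order between the same elements. For this step you can read the answer off the drawing. One bond forms, C8-H5, and two bonds break, C5-H5 and C5-C8. The fourth change is in O6-C5, which rises to a double bond.

What do you start from? The reactant is a single neutral molecule, ethyl propyl ether, in which O6 joins a propyl group to an ethyl group. In the ethyl group, C5 is the methylene carbon attached to O6. It bears two hydrogens, and H5 is one of them. C8 is the methyl carbon, attached to C5 and bearing three hydrogens of its own. The propyl group stays as drawn on both sides of the arrow: none of its bonds changes, and it remains on O6 throughout.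

What does the saddle point contain? There, three of the four named atoms, C5, C8 and H5, form a ring. O6-C5, the fourth changing bond, lies outside that ring.

And what do you have at the end? You have two molecules in place of one. The first is methane, in which C8 now bears the former H5 as its fourth hydrogen. The second is the propyl-bearing fragment with its new double bond: O6 now bears a formal positive charge, while C5 bears a formal negative charge and one remaining hydrogen.

Geometries from B3LYP-D3(BJ)/def2-SVP; on them electronic energies in the gas phase, barriers from the minimum at the reactant end of the path. This step's barrier reads 83.4 kcal/mol at B3LYP/def2-SVP and 83.5 kcal/mol at B3LYP-D3(BJ)/def2-SVP, a move by +0.1 kcal/mol. In its class, 223 steps computed alike, the same change comes to -0.3 kcal/mol in the median and to between -0.6 kcal/mol and +0.2 kcal/mol in eight of ten: this step lies inside that span. A small median move, -0.3 kcal/mol: what counts on a next step of this class computed alike is the allowance, 0.5 kcal/mol around the barrier at B3LYP/def2-SVP with the median added: it held in eight of ten or more of these steps. For this step the sum is 83.1 kcal/mol and the barrier at B3LYP-D3(BJ)/def2-SVP 83.5 kcal/mol: 0.4 kcal/mol apart, within the allowance; with nothing added the two barriers lie 0.1 kcal/mol apart; this step is one of the 223 steps counted.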